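`CC(C)(CC#N)[C:3]#[CH:4].C[S:6][OH:1]`

The bonds to make and break are C3-H1, C4-S6 and O1-H1, and you can find every one of those labels except H1, the hydrogen that starts on O1, in the reaction as drawn: `CC(C)(CC#N)[C:3]#[CH:4].C[S:6][OH:1]>>CC(C)(CC#N)/[CH:3]=[CH:4]/[S@@:6](C)=[O:1]`. The step drawn here, read from left to right, is a syn addition of a sulfenic acid to an alkyne over five centres, giving the vinyl sulfoxide. What does each molecule bring? The alkyne `[CH:4]#[C:3]C(C)(C)CC#N` is terminal: C4 carries a hydrogen of its own, and C3 carries a carbon with two methyl groups and a methylene that ends in the cyano group. The sulfenic acid `C[S:6][OH:1]` has S6 between a methyl group and O1, and O1 carries H1. Where does each atom go? Look at the hydrogen: O1-H1 breaks, and C3-H1 forms at the substituted alkyne carbon. Now look at the sulfur: C4-S6 forms at the terminal alkyne carbon. What is new in the vinyl sulfoxide `C[S@@:6](=[O:1])/[CH:4]=[CH:3]/C(C)(C)CC#N`? C3-C4, a triple bond in the alkyne, is drawn double here, with S6 on C4 and the carbon with the two methyl groups on C3 lying trans across it. C3 and C4 each bear one hydrogen. O1 is bound to S6 alone, by a bond that was single and is now drawn double, and S6 is drawn as a stereocentre with a definite configuration.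

Measured from the separated molecules, the two barriers share one level, B3LYP-D3(BJ)/def2-SVP, which also gave geometries and harmonic frequencies; each gas counts as ideal, 1 atm, 298.15 K; in this class two molecules meet at the saddle point. To reach a free energy of activation the electronic barrier is corrected for zero-point energy, for thermal enthalpy and, through minus the temperature times its change, for entropy. This step has an electronic barrier of 8.6 kcal/mol; in free energy it stands at 19.2 kcal/mol: a correction of +10.6 kcal/mol. By itself the entropy term is +12.6 kcal/mol: two molecules that moved freely are one unit at the saddle point, and that motion is now vibration. Four in five corrections among 338 counted steps of this class fall between +9.4 kcal/mol and +12.2 kcal/mol; the median is +10.7 kcal/mol; the step told here lies inside that range. To estimate a further step of this class, add 10.7 kcal/mol to its electronic barrier and expect to be within 1.5 kcal/mol, as for at least four in five counted steps. Here: 19.3 kcal/mol by the sum, 19.2 kcal/mol by the calculation: 0.1 kcal/mol apart, inside the margin.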